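I begin with what the forecaster could see. It had the two reactants, `[CH3:4][CH3:6]` and `CC(N)(N)[N:1]=[O:5]`. It had the two products, `[CH2:4]=[CH2:6]` and `CC(N)(N)[NH:1][OH:5]`. It had the list of changing bonds. It had no length, no bond order and no energy from any calculation.

I read the structures myself. In the reactant, H4 sits on C4 and H6 sits on C6. In the product, the former H4 sits on N1 and the former H6 sits on O5. So N1-H4 forms and O5-H6 forms. C4-H4 breaks and C6-H6 breaks. C6-C4 rises to a double bond. N1-O5 drops to a single bond. The reacting atoms N1, H4, C4, C6, H6 and O5 form a ring of six atoms at the transition state. N1 is attached to a carbon that carries a methyl group and two amino groups.

Now the forecaster's reasoning, kept short. The forecaster reasoned that two unactivated bonds from carbon to hydrogen must stretch for this step, so it expected a price for that. It thought that related transfers from ethane to a carbon-carbon double bond would have barriers above what it wanted here. The forecaster argued that the empty pi orbital of the nitroso group should bring the barrier down from there. It thought the amino groups and the methyl group next to N1 would make the nitroso group somewhat less electrophilic, but it was probably mistaken about the amino groups, which sit on a saturated carbon and withdraw inductively. From these considerations the forecaster concluded on its value for the barrier.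

On the two hydrogens, the forecaster judged O5 to be the better abstractor. It expected H6 to be fairly well transferred at the transition state, with C6-H6 clearly stretched. It expected N1-H4 to be a bond in the making, with H4 roughly equidistant from C4 and N1. The forecaster assumed an energy balance close to even, and it pictured both hydrogens as roughly in the middle between their partners. It therefore expected a central transition state.

The saddle point and the energies are the RGD1 data set's: electronic energies at B3LYP-D3/TZVP in the gas phase, each side as the set optimised it, each molecule on its own. The set assigned the saddle point to this reaction with a trained classifier and reports no path followed from it at a DFT level. Bond orders (Wiberg, IAO basis) and IAO charges are ours, at B3LYP-D3(BJ)/def2-SVP on the set's geometries.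

I take the geometry of the saddle point, one hydrogen at a time. H4 comes up now. The optimised structure has N1-H4 at 1.15 Å at the transition state, and the forecast of 1.40 Å for N1-H4 is 0.25 Å longer than the calculated value. The partner bond of the same hydrogen appears as C4-H4 at 1.53 Å.

Next I look at H6. Here I find C6-H6 at 1.23 Å. For this bond, the forecast of 1.42 Å for C6-H6 is 0.19 Å longer than the calculated value. The new bond of H6 stands as O5-H6 at 1.42 Å. Setting the two breaking bonds side by side, C6-H6 at the transition state, 1.23 Å, is shorter than C4-H4, 1.53 Å.

The bond orders are my next question. How far has each bond changed in this one picture? For H4: N1-H4 has made 71% of its change in bond order at the transition state, and C4-H4 has made 72% of its change in bond order. For H6: O5-H6 has made 35% of its change in bond order, and C6-H6 has made 37% of its change in bond order. Between the two forming bonds, at the transition state, N1-H4 is further along than O5-H6. Between the two breaking bonds, at the transition state, C6-H6 is less advanced than C4-H4. The guess that O5 would be the better abstractor does not hold here: H6 has moved less far than forecast, and H4 further. The ring's two heavy-atom bonds show a bond order of 1.30 for C6-C4 at the transition state and a bond order of 1.29 for N1-O5.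

What does the whole set of four look like? The four forming and breaking bonds have made 54% of their change in bond order on average. As to where the saddle point lies, the blind forecast that the transition state would be central holds: the saddle point is central.

I turn to the energies. The balance between the two sides is a reaction energy of 0.8 kcal/mol. The way back has a reverse barrier above the separate products that comes to 32.0 kcal/mol. In the forward direction the calculation finds a barrier above the separate reactants that comes to 32.8 kcal/mol. On that height, the blind forecast of 34.0 kcal/mol for the barrier lies 1.2 kcal/mol over the calculated value and counts as a hit.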